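`CC[C:9]#[N+:6][CH2-:1].COc1ccc([C:7]#[CH:3])cc1>>CC[C:9]1=[N:6][CH2:1][CH:3]=[C:7]1c1ccc(OC)cc1`

`CC[C:9]#[N+:6][CH2-:1].C[Si](C)(C)[C:7]#[CH:3]>>CC[C:9]1=[N:6][CH2:1][CH:3]=[C:7]1[Si](C)(C)C`

The two reactions shown share their class: either one, taken from left to right as drawn, is a 1,3-dipolar cycloaddition of a nitrile ylide to an alkyne.

Both reactions start from the same nitrile ylide: an ethyl group stands on C9, C9 is triply bonded to the positively charged N6, and N6 carries the negatively charged methylene carbon C1. The partner on the left-hand side is in each case a terminal alkyne, with C7 triply bonded to C3 and one hydrogen on C3. Each right-hand side is a single neutral molecule with a five-membered ring of one nitrogen and four carbons. That ring runs from C9 through N6, C1, C3 and C7 back to C9. C9-C7 and C1-C3 are the new bonds. C7-C3, a triple bond on the left-hand side, is a double bond on the right-hand side, and the carbon-nitrogen triple bond of the ylide has become a double bond. No bond is broken outright, and the formal charges are gone. The one group that differs stands on C7, on both sides of each reaction, and C7 is an atom whose bonds change. In the 4-methoxyphenyl member, a ring carbon of the benzene ring is bound to C7, and the methoxy group stands at the para position of that ring, further off from the changing bonds. In the trimethylsilyl member, C7 is bound to a silicon atom bearing three methyl groups.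

Either member's reaction energy is a difference between the separate, relaxed molecules of the two sides: right-hand side less left-hand side; reactants and products keep their gas-phase structures, and the solvent model is applied to these in a single-point calculation; the four reaction energies are electronic energies, computed at B3LYP-D3(BJ)/def2-SVP; lower means further towards the negative; at 1.0 kcal/mol or less apart, two reaction energies are too close to call. The 4-methoxyphenyl member's reaction energy in the gas phase amounts to -91.7 kcal/mol, the trimethylsilyl member's to -87.9 kcal/mol; the difference comes to 3.8 kcal/mol, and the lower value belongs to the 4-methoxyphenyl member. The reaction energies in a conductor-like polarizable continuum model of toluene are -91.0 kcal/mol (the 4-methoxyphenyl member) and -87.1 kcal/mol (the trimethylsilyl member); the two differ by 3.9 kcal/mol, with the 4-methoxyphenyl member the lower. The trimethylsilyl member's reaction energy less the 4-methoxyphenyl member's equals the energy of an exchange on paper, in which the trimethylsilyl member's reaction runs forwards and the 4-methoxyphenyl member's backwards. As the medium changes, the 4-methoxyphenyl member's reaction energy shifts by +0.7 kcal/mol, the trimethylsilyl member's by +0.8 kcal/mol; that takes the difference from +3.8 kcal/mol to +3.9 kcal/mol: a change of 0.1 kcal/mol. The count for this class covers 175 pairs built from 187 reactions: this change of medium shifts a reaction energy by 0.6 kcal/mol and the difference within a pair by 0.2 kcal/mol, median sizes; in eight pairs out of ten the difference changes by at most 0.3 kcal/mol; 99 pairs can be ranked in the gas phase, and in the conductor-like model of toluene the ranking is unchanged in 93, reversed in none and lost, as too close, in 6; that count includes this pair. If a further pair from the class is to be judged, estimate the difference in the conductor-like model of toluene by the one in the gas phase; eight times out of ten the two lie within 0.3 kcal/mol; in 93 of the 99 ranked pairs the lower member stays the same; for a single reaction energy the median shift is 0.6 kcal/mol, two times the difference's 0.2 kcal/mol or more; the 0.3 kcal/mol reflects how the differences scatter, not how accurate the continuum model is. Held against that rule, this pair's difference changes by 0.1 kcal/mol, within the rule's 0.3 kcal/mol; and the 4-methoxyphenyl member keeps the lower reaction energy from the gas phase to the conductor-like model of toluene.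

How often such an estimate holds was counted on some computed cases of the class; for further cases it may hold less often.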